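We put the whole step on the board: `[O-]c1on[s+]c1-c1ccc[c:5]([I:2])c1.[Cu:4]<-1(<-[NH](C)CC[NH:3]1C)[N:1]1CCCC1=[O:6]>>[Cu:4]<-1([N:1]2CCCC2=[O:6])([I:2])(<-[NH:3](C)CC[NH]1C)[c:5]1cccc(c1)-c1[s+]noc1[O-]`. We begin at the far end, at a five-membered ring built from oxygen, nitrogen, sulfur and carbon atoms. Its sulfur carries a positive charge, and a negatively charged oxygen sits on the ring carbon bonded to the ring oxygen. The neighbouring ring carbon, bonded to sulfur, carries a benzene ring. We follow that benzene ring around to the meta position and arrive at C5, bonded to I2. From I2 we cross to the metal partner, Cu4. On Cu4 we read N1, a ring nitrogen whose neighbouring ring carbon holds the carbonyl oxygen O6, and the nitrogens of a diamine chain, with H3 sitting on one of them.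

The two molecules make up one complex at the start, and at the start Cu4 holds dimethylethylenediamine and a deprotonated pyrrolidinone. What happens here is the cleavage of an aryl-halogen bond at a neutral copper complex, an oxidative addition. As the drawing has it, Cu4-C5 and Cu4-I2 form while C5-I2 breaks. The origin of both energies and geometries is a neural network potential named OrbMol v2.

The drawing leaves us several questions. How far has C5-I2 stretched at the saddle point? Does Cu4 reach C5 ahead of I2, or do both arrive together? Does the angle at Cu4 open as iodine leaves carbon? What happens to Cu4-N1 as the new groups settle? Does H3 find O6 along the way? What does the climb cost, and does the end sit above the start?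

We walk through them in turn, beginning with the breaking bond. C5-I2 moves from 2.10 Å through 2.52 Å at the saddle to 3.22 Å. Next we read the new contacts on the metal. Cu4-C5 is 1.99 Å at the saddle and 1.91 Å at the end, and at the saddle point Cu4-I2 is 2.48 Å, at the end 2.54 Å. Now we turn to the angles around Cu4. The angle C5-Cu4-I2 passes from 67° at the saddle point to 91° at the end, and at the saddle point the angle N1-Cu4-C5 is 90°, at the end 81°. We finish the geometry with the ligand atoms. Cu4-N1 goes from 1.99 Å at the saddle to 1.90 Å at the end. H3···O6 measures 1.9 Å in the transition state, against 3.7 Å at the start and 2.0 Å at the end.

Now we come to the energies. OrbMol v2 aims to copy ωB97M-V/def2-TZVPD, and a small network trained at that level on like steps corrected the electronic energies. All three points were computed with paired spins, as a singlet. The scale is gas-phase electronic energy, from the starting minimum. We climb to a saddle point 17.6 kcal/mol above the start. The start is one located arrangement of the partners, in one conformer, which need not be the lowest. At the start the aryl halide lies beside the complex and is not bound to Cu4, so the barrier holds its whole approach. Counted from the start, the final form is 11.2 kcal/mol higher. The end form faces a return barrier of 6.4 kcal/mol.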